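`N#Cc1cccc([C@H:1]([C:6]#[CH:7])[O:4][CH:5]=[CH2:9])c1`

Six atoms make up the ring in which everything happens here: C1, O4, C5, C9, C7 and C6. In the starting material `N#Cc1cccc([C@H:1]([C:6]#[CH:7])[O:4][CH:5]=[CH2:9])c1` five of the six links of that ring are already bonds. C1 is the carbon next to the cyano-substituted benzene ring; it carries the alkyne C6-C7 on one side and the ether oxygen O4 on the other. O4 is tied to the vinyl group, C5 and its methylene end C9. The one open link is between C9 and the alkyne terminus C7.

The product `N#Cc1cccc([CH:1]=[C:6]=[CH:7][CH2:9][CH:5]=[O:4])c1` shows what has to be done. C9-C7 forms as a new carbon-carbon bond. O4-C1 breaks. The other four links shift their bonding by one place each. C5-O4 rises to a double bond and becomes the aldehyde carbonyl, while C9-C5 drops to a single bond. C1-C6 rises to a double bond, and the triple bond between C6 and C7 is drawn as a double bond in the product, which gives the allene running from C1 through C6 to C7. The cyano group and the benzene ring are drawn the same on both sides.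

That leaves the questions a bench chemist asks of such a rearrangement. How high is the climb? Where on the way does the top lie? How do the closing and the opening bond stand against each other at that top?

Two conventions come before any number. For the energies, unless something else is named, an energy here is an electronic energy at B3LYP-D3(BJ)/def2-SVP in the gas phase, and a barrier is counted from the minimum at the reactant end of the path. For the bonding, by bond order is meant the Wiberg bond order in the IAO basis, by charge the IAO charge.

Start near the reactant end and look at the gap between C9 and C7 and at the ether bond on C1: at 4% of the stretch of the path in which the bonds change the electronic energy at B3LYP-D3(BJ)/def2-SVP in the gas phase is 12.5 kcal/mol above the minimum at the reactant end of the path, with C9-C7 at 2.78 Å (bond order 0.03), O4-C1 at 1.48 Å (0.86).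

The next thing to look for is the top of the hill. According to the calculation, the transition state comes at 39% of the stretch of the path in which the bonds change. The geometry there is worth seeing in full, with the same two distances in view: at 39% of the stretch of the path in which the bonds change the electronic energy at B3LYP-D3(BJ)/def2-SVP in the gas phase is 23.1 kcal/mol above the minimum at the reactant end of the path, with C9-C7 at 2.42 Å (bond order 0.23), O4-C1 at 1.88 Å (0.45). As for the two bonds against each other, at the transition state, C9-C7 is less advanced than O4-C1. Each has its own midpoint on the way: O4-C1 is half changed at 38% of the stretch of the path in which the bonds change, and C9-C7 is half changed at 59% of that stretch. Is there a pause anywhere between them? In the computed path, along the path the bonds change in one stage, and judged by how far the bond changes have come, the transition state is early.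

For the height of the climb the optimised structures yield a barrier in electronic energy above the minimum at the reactant end of the path at B3LYP-D3(BJ)/def2-SVP in the gas phase that comes to 23.1 kcal/mol. A second treatment on the same geometries returns a barrier in electronic energy above the minimum at the reactant end of the path at ωB97M-V/def2-TZVP//B3LYP-D3(BJ)/def2-SVP in the gas phase that comes to 29.5 kcal/mol.

What remains is the far side, where the thing to check is the new carbon-carbon link and how much is left between oxygen and C1: at 96% of the stretch of the path in which the bonds change the electronic energy at B3LYP-D3(BJ)/def2-SVP in the gas phase is 12.0 kcal/mol below the minimum at the reactant end of the path, with C9-C7 at 1.62 Å (bond order 0.91), O4-C1 at 2.36 Å (0.04).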